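On seeing `C[C:5]1=[CH:9][C:4](C)([CH:8]=O)C1` and `C[C:5]12C[C:4]1(C)[CH:9]2[CH:8]=O`, the forecaster thought of a formyl group walking from one ring carbon to its neighbour. The starting ring has four members and holds one double bond. C4 carries a methyl group and the formyl carbon C8. C9 is an alkene carbon next to C4, and C5 is the other alkene carbon, with a methyl group of its own. In the product C8 stands on C9, and C5 is tied to C4 across the old ring. The labelled reaction is `C[C:5]1=[CH:9][C:4](C)([CH:8]=O)C1>>C[C:5]12C[C:4]1(C)[CH:9]2[CH:8]=O`.

What must happen to the bonds can be read from the drawing. C4-C8 breaks. C8-C9 forms. C5-C4 forms as well, and C5-C9 drops to a single bond.

How high would the climb be? The forecaster reasoned that a neutral molecule has no ion to push such a migration along. It thought that the carbonyl group of C8 could help somewhat as a bridging group, but it expected this help to stay small. The forecaster judged the bicyclic product to lie well above the starting ring in energy, so it expected a costly step.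

What would the saddle point look like? The forecaster argued that a product so high in energy should pull the transition state toward itself, so that it would come late. It pictured the formyl group as almost handed over to C9, which would leave C4-C8 clearly stretched. It expected C5-C4 to have drawn in a good way from the cross-ring distance of the starting ring.

Now to the geometry of the optimised saddle point, where the reacting atoms form a ring of four atoms. Across the old ring the calculation finds a C5-C4 distance of 1.83 Å at the transition state, against a C5-C4 distance of 1.48 Å at the product end of the path. On this contact, the blind forecast of 1.85 Å for C5-C4 at the transition state is 0.02 Å longer than the calculated value and counts as a hit.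

The bond that has to let the formyl group go comes next. The starting minimum has a C4-C8 distance of 1.52 Å at the reactant end of the path, and the saddle point has a C4-C8 distance of 1.57 Å at the transition state. The forecast of 2.05 Å for C4-C8 is 0.48 Å longer than the calculated value.

The bond that receives the formyl group is the remaining one. The computed structure shows a C8-C9 distance of 1.63 Å, and C4-C8 at the transition state, 1.57 Å, is shorter than C8-C9, 1.63 Å.

How far has each bond come in its change? A word on terms: by bond order is meant the Wiberg bond order in the IAO basis, by charge the IAO charge, at B3LYP-D3(BJ)/def2-SVP. For the receiving bond, C8-C9 has covered 73% of the way to its product bond order at the transition state. For the cross-ring bond, C5-C4 has covered 40% of the way to its product bond order, and for the departing bond, C4-C8 has covered 17% of the way to its product bond order. Over the set, on average the three forming and breaking bonds stand at 43% of their change in bond order. The alkene bond stands at a C5-C9 bond order of 1.40. As to where the saddle point lies between the two ends, the blind forecast that the transition state would be late does not hold: this is a central transition state.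

What moves in the mode that carries the molecule over the top? The saddle point has a single imaginary frequency of 399i cm-1. In that motion C8-C9 makes up 40% of the stretching of the three forming and breaking bonds in the imaginary mode, while C5-C4 makes up 32% of the stretching of the three forming and breaking bonds in the imaginary mode. Regarding the course of the whole path, the path runs in one stage.

The energies are left. The convention is this: barriers are counted from the minimum at the reactant end of the path; unless something else is named they are given in electronic energy, in the gas phase, at M06-2X/def2-TZVP//B3LYP-D3(BJ)/def2-SVP. Between the two ends the calculation arrives at a reaction energy in electronic energy between the minima at the two ends of the path at M06-2X/def2-TZVP//B3LYP-D3(BJ)/def2-SVP in the gas phase that comes to 10.8 kcal/mol. The climb to the saddle point comes out as a barrier of 51.7 kcal/mol in electronic energy above the minimum at the reactant end of the path at M06-2X/def2-TZVP//B3LYP-D3(BJ)/def2-SVP in the gas phase. For this height, the blind forecast of 55.0 kcal/mol for the barrier in electronic energy above the minimum at the reactant end of the path at M06-2X/def2-TZVP//B3LYP-D3(BJ)/def2-SVP in the gas phase lies 3.3 kcal/mol over the calculated value.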